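`CC/[CH:9]=[N+:4](\C)[CH2-:2].C[CH:5]=[CH2:8]`

An ethyl group on C9, a methyl group on N4 and a methyl group on C5 are the substituents at the reacting atoms in `CC/[CH:9]=[N+:4](\C)[CH2-:2].C[CH:5]=[CH2:8]>>CC[C@H:9]1[N:4](C)[CH2:2][CH2:8][C@H:5]1C`. As drawn, from left to right, this step is a 1,3-dipolar cycloaddition of an azomethine ylide to an alkene. The ylide has a C9-N4 double bond, a formal positive charge on N4 and a formal negative charge on the methylene carbon C2, and C9 also carries one hydrogen. The alkene is propene, in which C5 holds one hydrogen and C8 is the methylene end of the double bond. The product is a neutral pyrrolidine, a saturated five-membered ring of N4, C2, C8, C5 and C9. Two bonds are new on the product side: C9-C5 and C2-C8. The C9-N4 double bond drops to a single bond, and the C5-C8 double bond drops to a single bond; no single bond breaks as drawn. C9 and C5 are stereocentres in the product, each bearing one hydrogen. The geometries come from B3LYP-D3(BJ)/def2-SVP and stay the same at both levels; the energies are electronic, in the gas phase; by reaction energy is meant the difference between the separate, relaxed molecules of the two sides. From B3LYP-D3(BJ)/def2-SVP to B3LYP-D3(BJ)/def2-TZVP this step's reaction energy goes from -71.1 kcal/mol to -64.1 kcal/mol; the shift is +7.0 kcal/mol. In this class, with 449 steps counted, the shift has its median at +6.7 kcal/mol; +5.9 kcal/mol to +8.0 kcal/mol holds eight of ten; this step, one of those counted, lies inside that span. As to a further step of the class, its reaction energy at B3LYP-D3(BJ)/def2-SVP plus 6.7 kcal/mol stands for the one at B3LYP-D3(BJ)/def2-TZVP, give or take 1.3 kcal/mol (how far the span above reaches from its median); the margin is on the shift between the two levels alone, not on how accurate either level is. Applied to this step, the rule turns -71.1 kcal/mol into -64.4 kcal/mol (plus 6.7 kcal/mol), against -64.1 kcal/mol at B3LYP-D3(BJ)/def2-TZVP; the difference, 0.3 kcal/mol, is inside the margin. This step's reaction energy is better taken from ωB97M-V/def2-TZVP, which on the same geometries gives -77.0 kcal/mol.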